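`CC(=O)O[C:9]1=[CH:2][C@H:4](C)[S:1](=O)(=O)[CH2:7]1`

A: On C4 sit a methyl group and a hydrogen, on C7 two hydrogens, and S1 between them carries two oxygens. C9 bears an acetate group through its oxygen, and C2 bears one hydrogen and is joined to C9 by a double bond.

B: Put that in one drawing.

A: The molecule is `CC(=O)O[C:9]1=[CH:2][C@H:4](C)[S:1](=O)(=O)[CH2:7]1`. Its ring has five members, one of them sulfur, and one ring carbon is a stereocentre.

B: Which bonds must change if sulfur dioxide leaves this ring?

A: C4-S1 breaks and C7-S1 breaks. C2-C9 drops to a single bond, C4-C2 rises to a double bond and C9-C7 rises to a double bond.

B: Does the acetate group take part in any of that?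

A: Its own bonds stay as drawn, and of its neighbours only C9 is a reacting atom. In the product C7 is a methylene end doubly bonded to C9, and C4 keeps its methyl group and one hydrogen and is doubly bonded to C2.

B: Then where is the fork, if both paths change the same bonds?

A: It lies in the new double bond C4-C2, which has the methyl group at one end. One path is named the Z-alkene path, `CC(=O)O[C:9]1=[CH:2][C@H:4](C)[S:1](=O)(=O)[CH2:7]1>>CC(=O)O[C:9](/[CH:2]=[CH:4]\C)=[CH2:7].O=[S:1]=O`, and the other the E-alkene path, `CC(=O)O[C:9]1=[CH:2][C@H:4](C)[S:1](=O)(=O)[CH2:7]1>>CC(=O)O[C:9](/[CH:2]=[CH:4]/C)=[CH2:7].O=[S:1]=O`.

B: What would one say from the structures alone, with no numbers at hand?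

A: The forecaster pictured a disrotatory opening in which C4 and C7 would turn. The forecaster reasoned that on the E-alkene path the methyl group would rotate outward into open space. The forecaster reasoned that on the Z-alkene path the methyl group would rotate inward toward a hydrogen on C7. It thought that this inward passage would carry a penalty while the sulfur was still partly bonded. The forecaster expected that the E-alkene path would have the lower barrier. The forecaster guessed a figure for the gap between the two barriers. Energies are given in electronic energy at ωB97M-V/def2-TZVP//B3LYP-D3(BJ)/def2-SVP in the gas phase, unless something else is named, and a barrier is counted from the reactant at its lowest located minimum. The blind forecast that the E-alkene path would have the lower barrier holds: the barrier in electronic energy above the reactant at its lowest located minimum at ωB97M-V/def2-TZVP//B3LYP-D3(BJ)/def2-SVP in the gas phase on the E-alkene path, 32.3 kcal/mol, is lower than that on the Z-alkene path, 37.4 kcal/mol. As for the size of the gap, the blind forecast of 3.0 kcal/mol for the gap by which the E-alkene path would lie below the other, both barriers taken in electronic energy above the reactant at its lowest located minimum at ωB97M-V/def2-TZVP//B3LYP-D3(BJ)/def2-SVP in the gas phase, came out 2.1 kcal/mol too small.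

B: Now the two transition states. What do they share?

A: By bond order is meant the Wiberg bond order in the IAO basis, at B3LYP-D3(BJ)/def2-SVP. The two paths are about the same in the C4-S1 distance and the mean share of their change in bond order that the two breaking bonds have made, all at the transition state, and the transition state is central in both paths.

B: Give me the two breaking bonds, one path at a time, starting with the Z-alkene path.

A: The optimised structure on that path has 2.45 Å for C4-S1 and 2.26 Å for C7-S1 at the Z-alkene transition state. The optimised structure on the E-alkene path has 2.45 Å for C4-S1 and 2.15 Å for C7-S1 at the E-alkene transition state.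

B: What about the synchronicity of the two breaking bonds?

A: Computed at each saddle point, the synchronicity at the Z-alkene transition state, 0.90, is larger than that at the E-alkene transition state, 0.83.

B: Which path do the energies favour?

A: The E-alkene path is favoured over the Z-alkene path, of the paths computed, and the barrier in electronic energy above the reactant at its lowest located minimum at ωB97M-V/def2-TZVP//B3LYP-D3(BJ)/def2-SVP in the gas phase of the Z-alkene path lies 5.1 kcal/mol above that of the E-alkene path.

B: What of the two sides of the reaction, reactant against separated products?

A: The calculation finds that the reaction energy in electronic energy between the separate, relaxed molecules of the two sides at ωB97M-V/def2-TZVP//B3LYP-D3(BJ)/def2-SVP in the gas phase on the Z-alkene path, 20.4 kcal/mol, is higher than that on the E-alkene path, 17.0 kcal/mol.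

B: Does the C7-S1 distance at the transition state go along with the barrier here?

A: In this pair the lower barrier in electronic energy above the reactant at its lowest located minimum at ωB97M-V/def2-TZVP//B3LYP-D3(BJ)/def2-SVP in the gas phase goes with the shorter C7-S1 distance at the transition state.

B: Now the barriers from the method behind the geometries.

A: In that calculation, the barrier in electronic energy above the reactant at its lowest located minimum at B3LYP-D3(BJ)/def2-SVP in the gas phase on the Z-alkene path, 22.9 kcal/mol, is higher than that on the E-alkene path, 19.2 kcal/mol.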